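Notes to self on `C=[C:6]([CH3:3])[C@@:5](C)(N)[CH:8]=O>>C=[C:6]=[C:5](C)N.O=[CH:8][CH3:3]`. Reading the reactant `C=[C:6]([CH3:3])[C@@:5](C)(N)[CH:8]=O` as drawn: C6 is the inner alkene carbon, and it carries the methyl carbon C3 and a terminal methylene end. Next to it sits C5, a quaternary carbon with a methyl group, an amino group and the aldehyde carbon C8. The products are `C=[C:6]=[C:5](C)N` and `[CH3:3][CH:8]=O`. Going by the drawings, C3-C8 forms, C5-C8 breaks, C3-C6 breaks, and C5-C6 rises to a double bond. The reacting atoms C3, C6, C5 and C8 make a ring of four atoms at the transition state.

What would one guess from the structures alone? The forecaster reasoned that a four-centre shift of a saturated methyl carbon has nothing to ease it, so the barrier should be very high. It thought the amino group on C5 and the carbonyl oxygen on C8 would temper the cost somewhat. The forecaster argued that the amino group would stabilise an electron-deficient C5 and that the carbonyl would make C8 a good acceptor. The forecaster concluded that C5-C8 should be the more stretched and more advanced bond at the saddle point. The methyl transfer was expected to be the costly part, with C3 still fairly close to C6.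

The RGD1 data set gives the saddle point and the energies: electronic energies at B3LYP-D3/TZVP in the gas phase, each side as the set optimised it, each molecule on its own. Ours, on the set's geometries, are the bond orders (Wiberg, IAO basis) and the IAO charges, at B3LYP-D3(BJ)/def2-SVP. The set assigned the saddle point to this reaction with a trained classifier, and it reports no path followed from it at a DFT level.

How long are the three bonds at the saddle point? The optimised structure has lengths of 1.89 Å for C3-C8 and 1.70 Å for C5-C8 and 2.26 Å for C3-C6 at the transition state. For the bond to the aldehyde carbon, the forecast of 2.30 Å for C5-C8 is 0.60 Å longer than the calculated value. The forecast of 2.10 Å for C3-C6 is 0.16 Å shorter than the calculated value.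

How far has each bond come? In bond-order terms, C5-C8 stands at 29% of its change in bond order, and C3-C6 stands at 73% of its change in bond order. The methyl carbon's new bond is worth a note too: C3-C8 stands at 56% of its change in bond order. Comparing the two breaking bonds directly: the blind forecast that C5-C8 would be further along than C3-C6 at the transition state does not hold: at the transition state, C3-C6 is further along than C5-C8. The bond between them, which the products draw as double, shows a bond order of 1.16 for C5-C6 at the transition state. Where does that place the saddle point between the two sides? Overall, on average the three forming and breaking bonds stand at 52% of their change in bond order, and the transition state is central.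

Now the energies. The calculation finds a barrier of 96.7 kcal/mol above the reactant. As for that height, the blind forecast of 62.0 kcal/mol for the barrier lies 34.7 kcal/mol under the calculated value. The two sides differ by a reaction energy that comes to 27.2 kcal/mol. The way back from allene plus acetaldehyde has a reverse barrier of 69.5 kcal/mol above the separate products.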